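What bonds change when this ylide meets propyne, and how high is the barrier?

The ring in which the bonds change holds five reacting atoms at the saddle point, and the reaction as drawn shows them: `C=C/[CH:2]=[N+:4](/C)[CH2-:6].C[C:7]#[CH:9]>>C=C[C@@H:2]1[N:4](C)[CH2:6][CH:9]=[C:7]1C`. Read them around that ring: C2, N4, C6, C9, C7, and back to C2.

Take the left partner atom by atom. C2 is a carbon with one hydrogen and a vinyl group, joined to N4 by a double bond. N4 bears a methyl group and a formal positive charge. N4 is also joined by a single bond to C6, a methylene end with a formal negative charge. So this partner offers a chain of three atoms, C2, N4 and C6, with a carbon at each end. The right partner is propyne: C7 bears the methyl group, C9 bears a hydrogen, and a triple bond links them.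

Now look at the product. It is a ring of five atoms, one of them nitrogen. Each end of the chain has taken a carbon of the alkyne: C2-C7 forms and C6-C9 forms, in the same step. The drawing fixes the pairing. C2, the carbon with the vinyl group, takes C7, the carbon with the methyl group, and the methylene end C6 takes C9, the carbon with the hydrogen. The two substituted carbons are therefore neighbours in the product.

Two bonds form and no bond breaks. C2-N4 drops to a single bond, and C7-C9 drops to a double bond, which stands in the new ring. N4-C6 is drawn single on both sides, and the formal charges on N4 and C6 are gone from the product, where N4 is a neutral amine nitrogen bearing its methyl group. C2 now carries four different neighbours: hydrogen, the vinyl group, N4 and C7. The double bond of the vinyl group is drawn unchanged on both sides. Each atom of the two partners appears in the product, and every hydrogen stays on its carbon.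

Each number in a solvent rests on single points at the gas-phase geometries, in electronic energy at B3LYP-D3(BJ)/def2-SVP, and is set against the gas phase; the barrier is counted from the complex of the two partners; up to 0.5 kcal/mol counts as about the same. In the calculation, this addition has a barrier of 6.0 kcal/mol in the gas phase. The conductor-like model raises the barrier by 1.0 kcal/mol in acetonitrile and raises it by 0.6 kcal/mol in toluene. SMD raises the barrier by 1.0 kcal/mol in acetonitrile and raises it by 0.5 kcal/mol in toluene: the second counts as about the same as in the gas phase. Which of the two continuum models is used, the conductor-like one or SMD, moves the barrier by no more than 0.5 kcal/mol for either solvent. The charges are IAO charges. The labelled atoms are C2, N4 and C6 of the ylide and C7 and C9 of the alkyne, and at them C2-C7 and C6-C9 form, C2-N4 drops to a single bond and C7-C9 drops to a double bond. Signs aside, the labelled atoms bear 0.13 e less charge at the transition state than at the reactant end of the path. In every 100 steps computed alike whose labelled atoms bear over 0.10 e less charge, signs aside, at the transition state, acetonitrile in the conductor-like model lowers the barrier in 31, raises it in 33 and leaves it about the same in 36: this step belongs to the 33 with the higher barrier; in SMD acetonitrile raises this step's barrier.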